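In `[CH:2]#[N+:8][NH-:5].CC(C)[C:9](C)=[CH2:4]>>CC(C)[C@:9]1(C)[CH:2]=[N:8][NH:5][CH2:4]1`, which bonds change, and what do I allow for when a next step of this kind comes up?

Two bonds have to be made: C2-C9 and N5-C4. What gives way are two multiple bonds: C2-N8 drops to a double bond, and C9-C4 drops to a single bond. The step drawn here, read from left to right, is a 1,3-dipolar cycloaddition of a nitrile imine to an alkene.

Take the nitrile imine. It is a chain of three heavy atoms: C2, N8 and N5. C2 stands at one end, carries one hydrogen and is joined by a triple bond to N8. N8 stands in the middle, carries the formal positive charge and has a single bond to N5. N5 stands at the other end and carries one hydrogen and the formal negative charge. The two ends of the chain, C2 and N5, are the atoms that take up the new bonds.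

Now the alkene. Its double bond runs between C4 and C9. C4 is a methylene end with two hydrogens. C9 has no hydrogen; it bears a methyl group and an isopropyl group. The two carbons of the double bond therefore differ, and the drawing says which way round the partners meet: C2 goes to C9, the carbon with the two groups, and N5 goes to C4, the methylene end.

The product holds a new ring closed through C2, N8, N5, C4 and C9, and the formal charges are gone. C2 now bears its hydrogen and a double bond to N8, while N5 keeps its hydrogen. C9 now has four different neighbours, the methyl group, the isopropyl group, C2 and C4, and is drawn with a defined configuration.

Both barriers are electronic energies in the gas phase, counted from the separated molecules, on geometries from B3LYP-D3(BJ)/def2-SVP. 7.4 kcal/mol at B3LYP-D3(BJ)/def2-SVP, 9.9 kcal/mol at B3LYP-D3(BJ)/def2-TZVP: this step's barrier moves by +2.5 kcal/mol between the two. Among the 173 steps of its class computed alike the median move is +2.6 kcal/mol; between +2.1 kcal/mol and +3.9 kcal/mol lie eight of ten: this step lies inside that span. A next step of this class computed alike: its barrier at B3LYP-D3(BJ)/def2-SVP plus the class's median, give or take 1.3 kcal/mol, is what to expect at B3LYP-D3(BJ)/def2-TZVP: it held in eight of ten or more of these steps. For this step too the sum came within the allowance: 10.0 kcal/mol, 0.1 kcal/mol from its barrier at B3LYP-D3(BJ)/def2-TZVP.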